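`C=C[N:6]=[N+:1]=[N-:8].COC(=O)CC[C:9]#[CH:2]>>C=C[n:6]1[n:1][n:8][cH:2][c:9]1CCC(=O)OC`

`C=C[N:6]=[N+:1]=[N-:8].CCOC(=O)C[C:9]#[CH:2]>>C=C[n:6]1[n:1][n:8][cH:2][c:9]1CC(=O)OCC`

The two reactions drawn here belong to one class: read from left to right, each is a 1,3-dipolar cycloaddition of an azide to an alkyne.

Note to self, what stays the same in the (methoxycarbonyl)methyl member and the ethoxycarbonyl member: the azide is vinyl azide in both, a vinyl group on N6, then the nitrogen chain N6, N1, N8, with the formal plus charge on N1 and the formal minus charge on N8. Each alkyne is terminal: C2 carries the hydrogen and C9 carries the chain. Two bonds form, N6-C9 and N8-C2, and none breaks as drawn. C9 and C2 stay bonded, now as ring neighbours, and so do N1 and N8. In both alkynes C9 bears a methylene carbon, and that carbon carries the part that is changed. In the (methoxycarbonyl)methyl member it is a (methoxycarbonyl)methyl group, a second methylene ending in a methyl ester. In the ethoxycarbonyl member it is an ethoxycarbonyl group, an ethyl ester. The changed group sits on the carbon next to C9, itself no reacting atom. Each product is a triazole, a five-membered ring. Its ring atoms run N6, N1, N8, C2, C9, with the vinyl group on N6, a hydrogen on C2 and the ester-bearing chain on C9.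

Electronic energy and the gas phase hold for every barrier here; both levels are asked on one set of geometries, optimised at B3LYP-D3(BJ)/def2-SVP; the zero of both barriers is the separated molecules; no lower barrier is named where the two lie within 1.0 kcal/mol. For the (methoxycarbonyl)methyl member the barrier at B3LYP-D3(BJ)/def2-SVP is 12.6 kcal/mol, for the ethoxycarbonyl member it is 10.6 kcal/mol; the gap is 2.0 kcal/mol, and the lower barrier is the ethoxycarbonyl member's. At B3LYP-D3(BJ)/def2-TZVP one finds a barrier of 17.0 kcal/mol for the (methoxycarbonyl)methyl member and of 15.1 kcal/mol for the ethoxycarbonyl member, a gap of 1.9 kcal/mol with the ethoxycarbonyl member as the lower. The (methoxycarbonyl)methyl member's barrier moves by +4.4 kcal/mol from B3LYP-D3(BJ)/def2-SVP to B3LYP-D3(BJ)/def2-TZVP, the ethoxycarbonyl member's by +4.5 kcal/mol; the gap between the two, counted as the ethoxycarbonyl member's barrier less the (methoxycarbonyl)methyl member's, changes from -2.0 kcal/mol to -1.9 kcal/mol, by 0.1 kcal/mol. Taking the counted pairs of the class together, 420 pairs of 327 reactions, by size, the median move is 3.9 kcal/mol for a barrier and 0.3 kcal/mol for a gap, and eight gaps of ten move by 0.7 kcal/mol or less; among the 226 pairs with a called gap at B3LYP-D3(BJ)/def2-SVP the order is the same at B3LYP-D3(BJ)/def2-TZVP for 183, the other way round for 1 and too close to call for 42; the count holds this pair too. If a further pair of this class is in question, the gap at B3LYP-D3(BJ)/def2-TZVP is usually found within 0.7 kcal/mol of the gap at B3LYP-D3(BJ)/def2-SVP; a barrier by itself moves by 3.9 kcal/mol in the median, at least twice as far as a gap (0.3 kcal/mol); these numbers are on the change of level alone, not on how true either level is. This pair's gap moves by 0.1 kcal/mol, within the 0.7 kcal/mol that eight of ten keep; the ethoxycarbonyl member has the lower barrier at B3LYP-D3(BJ)/def2-SVP and at B3LYP-D3(BJ)/def2-TZVP alike: the order holds.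

How often such an estimate holds was counted on some computed cases of the class; for further cases it may hold less often.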